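`CO/[CH:1]=[CH:4]/[CH:3]=[O:5].CN(C)[CH:6]=[CH2:7]`

A methoxy group sits on C1 and a dimethylamino group on C6 in the reaction as drawn: `CO/[CH:1]=[CH:4]/[CH:3]=[O:5].CN(C)[CH:6]=[CH2:7]>>CO[C@@H:1]1[CH:4]=[CH:3][O:5][C@@H:6](N(C)C)[CH2:7]1`. C4 links C1 to C3, C3 carries O5 as an aldehyde oxygen, and C7 is a bare methylene end. C1-C7 forms and O5-C6 forms, so a six-membered ring closes. C4-C3 rises to a double bond, while C1-C4, C3-O5 and C7-C6 each drop to a single bond. The step drawn here, read from left to right, is a hetero-Diels-Alder reaction of a heterodiene with an alkene.

What might a chemist make of these groups before any calculation? The forecaster reasoned that the dimethylamino group would make C7 strongly nucleophilic and that C7 would attack C1 at the electrophilic end of the other partner. It reasoned that the methoxy group on C1 would make C1 less electrophilic and the barrier higher than without it, and that the good match of the two partners would offset this. The forecaster reasoned that two new single bonds in place of two double bonds would release energy. It thought the lost conjugation at nitrogen and at the methoxy group would take something back. It concluded that the step would run clearly downhill.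

Now for the climb. Unless the sentence names something else, read every energy as electronic energy at ωB97M-V/def2-TZVP on geometries from B3LYP-D3(BJ)/def2-SVP in the gas phase and every barrier as measured from the separated molecules. The transition state computed for this step is the exo one. The calculation gives a barrier of 18.1 kcal/mol at ωB97M-V/def2-TZVP//B3LYP-D3(BJ)/def2-SVP in the gas phase, in electronic energy, above the separated molecules. The blind forecast of 13.0 kcal/mol for the barrier in electronic energy above the separated molecules at ωB97M-V/def2-TZVP//B3LYP-D3(BJ)/def2-SVP in the gas phase was 5.1 kcal/mol too low.

The climb also comes out as a barrier of 21.9 kcal/mol at ωB97M-V/def2-TZVP//B3LYP-D3(BJ)/def2-SVP in the gas phase, in electronic energy, above the complex of the two partners. How far apart do the two starting points lie? Counted from the complex of the two partners the barrier in electronic energy at B3LYP-D3(BJ)/def2-SVP in the gas phase is 7.2 kcal/mol higher than counted from the separated molecules. One caution: in a basis of this size each partner borrows the other's basis functions once the two are close, which lowers the complex and the transition state by a few kcal/mol against the separated molecules (basis-set superposition).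

Next comes the choice of method. Keeping the structures of the saddle point and of the minima on both sides as B3LYP-D3(BJ)/def2-SVP gave them, the barrier in electronic energy above the separated molecules in the gas phase is 12.4 kcal/mol at B3LYP-D3(BJ)/def2-SVP, 19.8 kcal/mol at B3LYP/6-31G(d), 14.7 kcal/mol at M06-2X/6-31G(d), 15.0 kcal/mol at ωB97X-D/def2-SVP and 18.1 kcal/mol at ωB97M-V/def2-TZVP. Read as shifts, set against B3LYP-D3(BJ)/def2-SVP, B3LYP/6-31G(d)//B3LYP-D3(BJ)/def2-SVP raises the barrier, counted from the separated molecules, by 7.4 kcal/mol; both barriers are in electronic energy in the gas phase. In the same way, set against B3LYP-D3(BJ)/def2-SVP, M06-2X/6-31G(d)//B3LYP-D3(BJ)/def2-SVP raises the barrier, counted from the separated molecules, by 2.3 kcal/mol; both barriers are in electronic energy in the gas phase. Likewise, set against B3LYP-D3(BJ)/def2-SVP, ωB97X-D/def2-SVP//B3LYP-D3(BJ)/def2-SVP raises the barrier, counted from the separated molecules, by 2.6 kcal/mol; both barriers are in electronic energy in the gas phase.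

Solvent comes last. Going from the gas phase to a conductor-like polarizable continuum model of toluene at B3LYP-D3(BJ)/def2-SVP, in electronic energy, moves the barrier, counted from the separated molecules, by 0.6 kcal/mol: the two values count as about the same. Going from the gas phase to a conductor-like polarizable continuum model of acetonitrile at B3LYP-D3(BJ)/def2-SVP, in electronic energy, moves the barrier, counted from the separated molecules, by 0.9 kcal/mol: the two values count as about the same.

Where does the step lead? The step has a reaction energy of -24.5 kcal/mol at ωB97M-V/def2-TZVP//B3LYP-D3(BJ)/def2-SVP in the gas phase, in electronic energy, between the separate, relaxed molecules of the two sides. The blind forecast of -23.0 kcal/mol for the reaction energy in electronic energy between the separate, relaxed molecules of the two sides at ωB97M-V/def2-TZVP//B3LYP-D3(BJ)/def2-SVP in the gas phase was 1.5 kcal/mol too high, which counts as a hit. The path has a reaction energy of -14.8 kcal/mol at ωB97M-V/def2-TZVP//B3LYP-D3(BJ)/def2-SVP in the gas phase, in electronic energy, between the minima at the two ends of the path. It also has a reaction energy of -9.8 kcal/mol at B3LYP-D3(BJ)/def2-SVP in the gas phase, in electronic energy, between the minima at the two ends of the path.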